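Student: How high is the barrier in this step, and how long is the new bond at its transition state?

Tutor: Let us begin with what the forecaster could see, and what it could not. It had the structures, the bonds that change and the setting of the calculation in front of it, and it had no calculated number at all. The structures were these: `c1c(C)ccc(S(N[c:5]2[cH:8][c:1]3c(cc2)n(c(C)n3)Cc2ccccc2)(=O)=O)c1.[CH3:6]>>O=S(=O)(c1ccc(C)cc1)N[C:5]1[C@H:8]([CH3:6])[C:1]2N=C(N(Cc3ccccc3)C2=CC=1)C`.

In kind, the step is an attack of a small carbon radical on a carbon of a six-membered aromatic ring.

Read the drawing slowly. C5 carries the sulfonamide nitrogen. C1 is a ring-fusion carbon bonded to the ring nitrogen that has no benzyl group. C8 is the ring carbon between them, and it bears a hydrogen. In the product, C8 bears that hydrogen and the methyl carbon C6 as well. As drawn, C8-C6 forms, and C1-C8 and C5-C8 each drop to a single bond.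

Now follow the forecaster's thinking. The forecaster reasoned that the new bond would take C8 out of conjugation and cost part of the stabilisation of the benzo ring. The forecaster expected the spin of the new radical to spread over the ring. It reasoned that both neighbouring nitrogens should help to delocalise that spin. The fused imidazole ring should extend the conjugation further. A weak long-range attraction between substrate and radical should also help slightly. The forecaster concluded that the barrier should lie slightly below that of benzene. It expected an early transition state with the forming bond long.

Now for the calculation. Numbers mean gas-phase electronic energy, counted from the separated molecules. OrbMol v2 (a neural network potential) gave the coordinates and energies.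

For the step as a whole, the computation gives a -24.6 kcal/mol reaction energy, between the isolated, relaxed molecules of both sides. The step has a barrier of 5.9 kcal/mol. The blind forecast of 7.0 kcal/mol for the barrier was 1.1 kcal/mol too high. The barrier comes from one initial conformer.

Next come the bonds around C8. The computed structures give a C1-C8 distance of 1.39 Å at the path's reactant end and C5-C8 at 1.38 Å at the path's reactant end. On the opposite side of the step stand C1-C8 at 1.49 Å at the path's product end, C5-C8 at 1.51 Å at the product end of the path and C8-C6 at 1.54 Å at the product end of the path. Between these two pictures lies the saddle point, with C1-C8 of length 1.41 Å at the saddle and C5-C8 at 1.41 Å at the transition state. For the forming bond, the same structure has a C8-C6 separation of 2.24 Å in the transition state. The forecast of 2.32 Å for C8-C6 turned out 0.08 Å too long. The potential was built to copy ωB97M-V with def2-TZVPD. To match DFT on similar steps, the energy of the separated reactants was raised by four tenths of a kcal/mol.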